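`C[N:4]([C:8](N)=O)[C:3](=O)[C@@H:9](C)O`

Start with the drawing. N4 carries a methyl group and two carbonyl carbons, C3 and C8. C8 also bears an amino group. C3 is bonded to C9. C9 bears a methyl group, a hydroxyl group and a hydrogen. The reaction as drawn is `C[N:4]([C:8](N)=O)[C:3](=O)[C@@H:9](C)O>>C[N:4]=[C:3]=O.C[C@@H:9](O)[C:8](N)=O`. I read the changes off it. C9-C8 forms. C9-C3 breaks. N4-C8 breaks. N4-C3 rises to a double bond. That makes two bonds broken and one new bond, and C9 moves from C3 to C8. The reacting atoms form a ring of four atoms at the transition state.

Before any number, I set down what the forecaster made of this. The forecaster reasoned that a carbon-carbon sigma bond would have to break while a new one forms at a trigonal carbon. The forecaster concluded that the two carbonyl groups and the hydroxyl group would not remove that problem. The forecaster pictured C8 as an electrophile, so C9 should reach it before N4-C8 gives way. N4 should leave only once C8 has begun to turn tetrahedral. The forecaster concluded that the path would run in two stages, with bond formation leading and the cleavage of N4-C8 following. The forecaster reasoned that the fragmentation into two molecules would be balanced by the new carbon-carbon bond, so the transition state should sit near the middle of the path.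

Now I need numbers. Energies are given in electronic energy at B3LYP-D3(BJ)/def2-SVP in the gas phase, unless something else is named, and a barrier is counted from the minimum at the reactant end of the path. Bond orders are Wiberg bond orders in the IAO basis.

The atom to watch is C9, with its old bond to C3 and its new bond to C8. At 49% of the stretch of the path in which the bonds change the electronic energy at B3LYP-D3(BJ)/def2-SVP in the gas phase is 95.6 kcal/mol above the minimum at the reactant end of the path, with C9-C8 at 2.00 Å (bond order 0.36), C9-C3 at 2.17 Å (0.34), N4-C8 at 1.57 Å (0.72).

Where does the transition state lie? The transition state comes at 55% of the stretch of the path in which the bonds change. The blind forecast that the transition state would be central holds: judged by how far the bond changes have come at the transition state, 55% on average (under 40% early, over 60% late), the transition state is central; the per cent of the stretch says where it lies on the way, which is another measure.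

How high is the climb? The calculation gives a barrier in electronic energy above the minimum at the reactant end of the path at ωB97M-V/def2-TZVP//B3LYP-D3(BJ)/def2-SVP in the gas phase that comes to 96.4 kcal/mol. Next to it stands a barrier in electronic energy above the minimum at the reactant end of the path at B3LYP-D3(BJ)/def2-SVP in the gas phase that comes to 97.4 kcal/mol. The blind forecast of 55.0 kcal/mol for the barrier in electronic energy above the minimum at the reactant end of the path at B3LYP-D3(BJ)/def2-SVP in the gas phase was 42.4 kcal/mol too low.

Do the bonds change together or one after the other? Along the path N4-C8 lags behind C9-C3. Now the sequence of the new bond and the cleavage. The blind forecast that C9-C8 would change before N4-C8 along the path has the numbers leaning in its favour: the bond orders just before the transition state put C9-C8 ahead, though the lead is not wide enough on every measure for a firm call. The forecast that the path would run in two stages does not hold: the path has a single stage.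

I move on along the path and watch N4-C8. At 98% of the stretch of the path in which the bonds change the electronic energy at B3LYP-D3(BJ)/def2-SVP in the gas phase is 48.2 kcal/mol above the minimum at the reactant end of the path, with C9-C8 at 1.62 Å (bond order 0.88), C9-C3 at 2.70 Å (0.00), N4-C8 at 2.09 Å (0.12). At 98% of that stretch the path is not yet at its end: the energy there lies 42.8 kcal/mol above the minimum at the product end of the path. The step carries a 5.4 kcal/mol reaction energy in electronic energy between the minima at the two ends of the path at B3LYP-D3(BJ)/def2-SVP in the gas phase.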